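Start with the drawing, as one does before any reaction: `C[S@@:4]([CH2:2][C:7](Cl)=[CH2:6])=[N:3]C(=O)C1CCCC1>>C[S:4][N:3](C(=O)C1CCCC1)[CH2:6][C:7](Cl)=[CH2:2]`. On the left, sulfur S4 carries a methyl group, the methylene carbon C2 and a double bond to N3. N3 in turn bears the cyclopentanecarbonyl group, so the nitrogen sits right next to a carbonyl. C2 is joined to C7, and C7 holds the chlorine and a double bond to the terminal methylene C6. The chlorine therefore stands on the middle carbon of the three-carbon unit, with the two reacting ends on either side of it. On the right, sulfur and nitrogen are still bonded to each other, the sulfur keeps its methyl group, and N3 keeps its acyl group. The three-carbon unit now hangs on nitrogen, and it hangs by its other end.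

Reading the two sides against each other, C6-N3 forms and C2-S4 breaks. S4-N3 drops to a single bond, while C7-C2 rises to a double bond and C6-C7 drops to a single bond, which leaves the chlorine on an alkene carbon on both sides. The step drawn here, read from left to right, is a [2,3] rearrangement of an allyl sulfilimine to an N-allyl sulfenamide.

Two things are open for anyone planning around this step. How high is the barrier, and what is the reaction energy? A third question comes with them: how far do those numbers differ from one level of theory to another?

The saddle point and the minima on both sides were optimised at B3LYP-D3(BJ)/def2-SVP, and each further level below is a single-point energy on those structures. What follows is electronic energy at B3LYP-D3(BJ)/def2-SVP in the gas phase, with each barrier counted from the reactant at its lowest located minimum, wherever nothing else is named. For this shift from sulfur to nitrogen, the calculation gives a 15.4 kcal/mol barrier at B3LYP-D3(BJ)/def2-SVP in the gas phase, in electronic energy, above the reactant at its lowest located minimum. Going from the sulfilimine all the way to the sulfenamide, the step has a reaction energy of -27.9 kcal/mol at B3LYP-D3(BJ)/def2-SVP in the gas phase, in electronic energy, between the reactant and the product, each at its lowest located minimum.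

What do other levels make of this one saddle point? Two of them share a functional, so they can be taken one basis set after the other. The sulfilimine faces a 20.6 kcal/mol barrier at M06-2X/6-31G(d)//B3LYP-D3(BJ)/def2-SVP in the gas phase, in electronic energy, above the reactant at its lowest located minimum. The overall change comes out as a reaction energy of -27.5 kcal/mol at M06-2X/6-31G(d)//B3LYP-D3(BJ)/def2-SVP in the gas phase, in electronic energy, between the reactant and the product, each at its lowest located minimum. With B3LYP-D3(BJ)/def2-SVP as the reference, M06-2X/6-31G(d)//B3LYP-D3(BJ)/def2-SVP gives a barrier, counted from the reactant at its lowest located minimum, that is 5.2 kcal/mol higher, in electronic energy in the gas phase.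

With the other basis set, the step carries a 21.0 kcal/mol barrier at M06-2X/6-311+G(d,p)//B3LYP-D3(BJ)/def2-SVP in the gas phase, in electronic energy, above the reactant at its lowest located minimum. Its overall balance is a reaction energy of -25.7 kcal/mol at M06-2X/6-311+G(d,p)//B3LYP-D3(BJ)/def2-SVP in the gas phase, in electronic energy, between the reactant and the product, each at its lowest located minimum. With B3LYP-D3(BJ)/def2-SVP as the reference, M06-2X/6-311+G(d,p)//B3LYP-D3(BJ)/def2-SVP gives a barrier, counted from the reactant at its lowest located minimum, that is 5.6 kcal/mol higher, in electronic energy in the gas phase.

One more functional remains, and what does it say for the same pair of questions? The rearrangement now has a 25.0 kcal/mol barrier at ωB97M-V/def2-TZVP//B3LYP-D3(BJ)/def2-SVP in the gas phase, in electronic energy, above the reactant at its lowest located minimum. For the overall change there is a reaction energy of -20.5 kcal/mol at ωB97M-V/def2-TZVP//B3LYP-D3(BJ)/def2-SVP in the gas phase, in electronic energy, between the reactant and the product, each at its lowest located minimum. With B3LYP-D3(BJ)/def2-SVP as the reference, ωB97M-V/def2-TZVP//B3LYP-D3(BJ)/def2-SVP gives a barrier, counted from the reactant at its lowest located minimum, that is 9.6 kcal/mol higher, in electronic energy in the gas phase.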